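Bonds to make and break, by label, straight from the drawing: `CCC(=O)[N-:3][N+:5](C)=[CH2:4].Cl[C:8]#[CH:2]>>CCC(=O)[N:3]1[N:5](C)[CH2:4][CH:2]=[C:8]1Cl`. As drawn, from left to right, this step is a 1,3-dipolar cycloaddition of an azomethine imine to an alkyne. Two bonds form, C4-C2 and N3-C8, and none breaks outright. C4-N5 drops to a single bond, and the triple bond C2-C8 ends up as a double bond. The azomethine imine is an open chain of three heavy atoms, with N5 in the middle and N3 and C4 at the ends. N3 carries the formal negative charge and a propanoyl group. N5 carries the formal positive charge and a methyl group. C4 is a methylene end, double-bonded to N5. The other molecule, chloroethyne, has just two carbons: C8 bears the chlorine and C2 bears a hydrogen. In the drawn product both formal charges are gone, and N3, N5, C4, C2 and C8 make up a five-membered ring. The two nitrogens are neighbours in that ring, and the chlorine stands on the ring carbon bonded to the propanoyl-bearing N3. Nothing was optimised in a solvent model: the gas-phase geometries are kept, and the energy in such a model is computed on them as they are; barriers are heights above the separated molecules; every barrier here is an electronic energy at B3LYP-D3(BJ)/def2-SVP. This step's barrier stands at 5.8 kcal/mol in the gas phase and at 6.7 kcal/mol in a conductor-like polarizable continuum model of toluene, and the shift is +0.9 kcal/mol. With 187 steps of this class counted, the same change of medium shifts the barrier by +1.7 kcal/mol in the median, and by +1.0 kcal/mol to +3.0 kcal/mol in eight of ten; this step is one of the counted; it lies below that span. For a further step that belongs to this class, the barrier in the conductor-like model of toluene is estimated as the one in the gas phase plus 1.7 kcal/mol; the margin on that is 1.3 kcal/mol, the farthest that the span runs from its median; the margin is on the shift alone, not on how true the continuum model is; the margin of this class is larger than half of its median shift (1.3 kcal/mol against 1.7 kcal/mol): in eight of ten counted steps the barrier shifts the same way, by +1.0 kcal/mol at one end and +3.0 kcal/mol at the other. Worked through for this step, 5.8 kcal/mol plus 1.7 kcal/mol equals 7.5 kcal/mol; computed in the conductor-like model of toluene, the barrier is 6.7 kcal/mol, so that 0.8 kcal/mol lies between the two, inside the margin; had nothing been added, 0.9 kcal/mol would lie between the two; the margin goes by the span's longer side, so a step past the end that lies nearer the median may still be inside it.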